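In `CC[C:2](=[O:4])[CH:5]=[C:7]=[O:8].CO[C:6]#[CH:1]>>CC[c:2]1[o:4][c:6](OC)[cH:1][c:7](=[O:8])[cH:5]1`, the bonds that have to be made are O4-C6 and C7-C1, and the bonds to be taken down in order are O4-C2, C5-C7 and C6-C1. As drawn, from left to right, this step is a [4+2] cycloaddition of an alpha-oxoketene with an alkyne to a 4H-pyran-4-one. The alpha-oxoketene `CC[C:2](=[O:4])[CH:5]=[C:7]=[O:8]` carries an ethyl group on C2, the carbonyl carbon whose oxygen is O4. C2 is bonded to C5, a carbon that bears one hydrogen, and C5 is doubly bonded to C7, the ketene carbon, which is doubly bonded in turn to O8. The four atoms O4, C2, C5 and C7 make up the stretch of this molecule that the alkyne bridges, with O4 and C7 at its two ends. The alkyne `CO[C:6]#[CH:1]` has a methoxy group on C6 and one hydrogen on C1, and C6-C1 is drawn as a triple bond. C6 is the carbon that meets O4, and C1 is the carbon that meets C7. No bond has to break outright, and every atom of both reactants is still present in the product. In `CC[c:2]1[cH:5][c:7](=[O:8])[cH:1][c:6](OC)[o:4]1` a six-membered ring is new, closed by O4-C6 and C7-C1, with O4 as its one oxygen. O4-C2 and C5-C7 each drop to a single bond, C2-C5 rises to a double bond, and C6-C1 is a double bond in place of the triple bond. C7 now bears O8 as a ring carbonyl, C2 keeps its ethyl group, and C6 bears both the methoxy group and the ring oxygen. On geometries from B3LYP-D3(BJ)/def2-SVP throughout: electronic energies in the gas phase, with barriers from the separated molecules. This step's barrier is 9.4 kcal/mol at B3LYP/def2-SVP and 4.0 kcal/mol at B3LYP-D3(BJ)/def2-SVP: it moves by -5.4 kcal/mol. In its class, 127 steps computed alike, the same change comes to -6.0 kcal/mol in the median and to between -6.9 kcal/mol and -5.2 kcal/mol in eight of ten: this step lies inside that span. For a next step of this class computed alike: add the class's median to the barrier at B3LYP/def2-SVP and allow for 0.9 kcal/mol: in eight of ten or more of these steps the sum lay that near the barrier at B3LYP-D3(BJ)/def2-SVP. On this step itself 9.4 kcal/mol with the median added gives 3.4 kcal/mol, 0.6 kcal/mol from the 4.0 kcal/mol at B3LYP-D3(BJ)/def2-SVP: within that allowance; taken as it is, the barrier at B3LYP/def2-SVP misses that at B3LYP-D3(BJ)/def2-SVP by 5.4 kcal/mol; this step is itself among the 127 steps counted. B3LYP-D3(BJ)/def2-SVP puts this step's barrier too low: on the same geometries ωB97M-V/def2-TZVP gives 11.3 kcal/mol.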